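`O=[C:3]1[CH2:4][C@H:9](c2ccncc2)[O:5]1>>O=[C:3]=[O:5].c1cc([CH:9]=[CH2:4])ccn1`

`O=[C:3]1[CH2:4][C@@H:9](C2CC2)[O:5]1>>O=[C:3]=[O:5].C1CC1[CH:9]=[CH2:4]`

One class holds both reactions shown: taken from left to right as drawn, either one is a loss of carbon dioxide from a beta-lactone ([2+2] cycloreversion to an alkene).

The single change between the two structures is the group on C9: a 4-pyridyl group in the 4-pyridyl member, a cyclopropyl group in the cyclopropyl member. On the left-hand side of each reaction stands one molecule, a beta-lactone with a four-membered ring. The atoms of that ring run C3, C4, C9, O5 and back to C3; C3 carries a carbonyl oxygen, C4 is a methylene carbon, and C9 bears one hydrogen and the varied group. The right-hand side holds two molecules: carbon dioxide, made up of C3, O5 and the carbonyl oxygen, and an alkene, made up of C4, C9 and the atoms these two carbons carry. In both members, C4-C3 breaks and C9-O5 breaks. C4-C9 rises to a double bond, and O5-C3 rises to a double bond. The varied group stands directly on C9, an atom whose bonds change, on each side of each reaction: on a ring carbon at the left, on an alkene carbon at the right. The 4-pyridyl group is joined to C9 through the ring carbon opposite its nitrogen; the cyclopropyl group is joined to C9 through one carbon of its three-membered ring.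

A difference of 1.0 kcal/mol or less is too close to call; above that, the lower reaction energy is the more negative or less positive one; the four numbers rest on the structures optimised at B3LYP-D3(BJ)/def2-SVP, on which the harmonic frequencies are computed at the same level; the four reaction energies are computed at B3LYP-D3(BJ)/def2-SVP for the gas phase; for both members the reaction energy is taken between the separate, relaxed molecules of the two sides, right-hand side less left-hand side; each free energy is that of ideal gases at 1 atm and 298.15 K; two product molecules have more free motion than the one reactant had, and only the free energy counts that gain of entropy.

In electronic energy the reaction energy of the 4-pyridyl member is -11.8 kcal/mol and that of the cyclopropyl member -8.2 kcal/mol; the two differ by 3.6 kcal/mol, with the 4-pyridyl member the lower.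

For the reaction energy in free energy the calculation returns -25.2 kcal/mol for the 4-pyridyl member and -22.0 kcal/mol for the cyclopropyl member: a difference of 3.2 kcal/mol, and the 4-pyridyl member lies lower.

The difference, the cyclopropyl member's reaction energy less the 4-pyridyl member's, is what a formal exchange would cost or give: the cyclopropyl member's reaction forwards together with the 4-pyridyl member's backwards.

On going from electronic energy to free energy the reaction energy of the 4-pyridyl member shifts by -13.4 kcal/mol, the one of the cyclopropyl member by -13.8 kcal/mol: the difference goes from +3.6 kcal/mol to +3.2 kcal/mol, a change of 0.4 kcal/mol.

For 196 pairs from 106 reactions of the class, by size, reaction energies shift by 13.7 kcal/mol in the median and differences change by 0.4 kcal/mol; eight in ten differences change by no more than 0.7 kcal/mol; 140 pairs can be ranked in electronic energy, and in free energy the ranking is unchanged in 133, reversed in none and lost, as too close, in 7; this pair is part of that count.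

If the pair is a new one of this class, take the difference in free energy to be its value in electronic energy: within 0.7 kcal/mol of that value eight times out of ten; of the 140 ranked pairs the ranking survives in 133; the 0.4 kcal/mol of a difference compares with 13.7 kcal/mol for a reaction energy on its own: at least double; whether the harmonic treatment is right in itself, these counts do not say.

Carried over unchanged, this pair's difference would be off by 0.4 kcal/mol, within the 0.7 kcal/mol allowed; the 4-pyridyl member stays the lower member, in electronic energy and in free energy.

How often such an estimate holds was counted on some computed cases of the class; for further cases it may hold less often.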